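Which groups sit on or next to the reacting atoms in `C[C@@H:3]1[CH2:8][C:5](Cl)=[N:7]1>>C/[CH:3]=[N:7]/[C:5](Cl)=[CH2:8]`? C3 carries a methyl group and one hydrogen, and in the reactant it is a stereocentre. C8 is a methylene carbon with two hydrogens and no other group. C5 carries a chlorine atom. N7 carries no group at all and is bonded to C3 and C5 alone.

What is the reactant as a whole? `C[C@@H:3]1[CH2:8][C:5](Cl)=[N:7]1` is a four-membered ring, with the atoms in the sequence C3, C8, C5, N7 and back to C3. The one double bond of the drawing is C5-N7, and the chlorine atom sits on its carbon.

What is the product? `[CH2:8]=[C:5](Cl)/[N:7]=[CH:3]/C` is an open chain, with the same four atoms now in the sequence C3, N7, C5, C8. The methyl group stands at the C3 end, and the methylene carbon C8 forms the other end. The chlorine atom remains on C5, an inner atom of the chain.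

As drawn, from left to right, this step is a four-electron ring opening of a 1-azetine.

Which bonds change? C8-C3 breaks, and that is the one bond lost. C8-C5 rises to a double bond. N7-C3 rises to a double bond. C5-N7 drops to a single bond. The drawn product therefore has two double bonds, with the single bond C5-N7 between them.

Does a bond form between atoms that were apart in the reactant? None does. Each bond of the chain joins two atoms that were already neighbours in the ring, and the two ends of the chain, C3 and C8, are the two atoms that part.

Where do the groups stand relative to the breaking bond? The methyl group sits directly on C3, one of its two atoms. The other atom, C8, bears hydrogens alone. The chlorine atom sits on C5, the neighbour of C8, and N7 is the neighbour of C3.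

What becomes of each substituted atom as drawn? C3 keeps its methyl group and its hydrogen, and with its new double bond to N7 it is no longer a stereocentre. C5 keeps its chlorine atom, and its double bond now runs to C8.

A bond's progress is the share made of its change in Wiberg bond order from end to end of the path; the energies, electronic, in the gas phase, at B3LYP-D3(BJ)/def2-SVP, count from the minimum at the reactant end of the path. This step's barrier is 32.9 kcal/mol and its reaction energy -3.3 kcal/mol. The saddle point has C8-C3 at 2.14 Å (bond order 0.55). At the saddle point the breaking bond has come 47% of its way; its class, 284 steps computed alike, has a median of 46%, with eight of ten from 44% to 50%: this step lies inside that span. These steps split at their median reaction energy, -6.2 kcal/mol: the more downhill half has its saddle points at a median of 45%, the other half at 47%: in this class the bonds have come less far at the saddle points of the more downhill steps; this step is of the less downhill half. Three classes computed alike, in the order of their median reaction energies, each with that median and with the median of how far the bonds have come at its saddle points: a 1,3-dipolar cycloaddition of a nitrile ylide to an alkyne, 46 steps: -91.5 kcal/mol, 16%; a rearrangement of an isocyanide to a nitrile, 195 steps: -19.3 kcal/mol, 61%; this step's class, 284 steps: -6.2 kcal/mol, 46%. A next step of this step's class has 4 points to allow for around the class's median: eight of ten or more of its steps keep within that; less far the more downhill that next step is.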